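`O=[C:1]([N:6]=[N+:7]=[N-:3])[CH:8]1CC1`

The reactant is built around one carbonyl carbon, C1, which carries three substituents: the carbonyl oxygen, an azide group bound through N6, and a cyclopropyl group bound through the ring carbon C8. The azide chain runs N6, N7, N3, with a formal positive charge on the middle atom N7 and a formal negative charge on the terminal N3; N6 bears no formal charge and has two neighbours, C1 and N7. C8 carries one hydrogen and the two methylene carbons of the three-membered ring. The reaction as drawn is `O=[C:1]([N:6]=[N+:7]=[N-:3])[CH:8]1CC1>>[N:3]#[N:7].O=[C:1]=[N:6][CH:8]1CC1`. As drawn, from left to right, this step is a Curtius rearrangement.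

One molecule goes in and two come out, with no other partner on either side. Two bonds break: C8-C1, which ties the ring to the carbonyl carbon, and N6-N7, which ties the terminal pair of the azide chain to the nitrogen on C1. One bond forms, C8-N6, so the ring carbon ends up on the nitrogen that is already bound to C1. The three-membered ring stands on both sides of the reaction, and none of its bonds is among those that change. The atoms N7 and N3 leave as dinitrogen, `[N:3]#[N:7]`, in which N7-N3 rises to a triple bond. The other product is the isocyanate `O=[C:1]=[N:6][CH:8]1CC1`: C1-N6 rises to a double bond, C1 now bears two double bonds, one to oxygen and one to N6, and N6 bears C8. The formal charges of the azide chain are gone from both products.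

Electronic energies in the gas phase, barriers from the reactant at its lowest located minimum; both levels on geometries from B3LYP-D3(BJ)/def2-SVP. This step's barrier is 41.6 kcal/mol at B3LYP-D3(BJ)/def2-SVP and 35.6 kcal/mol at B3LYP-D3(BJ)/def2-TZVP: it moves by -6.0 kcal/mol. The class's own record, 203 steps computed alike: a median move of -5.7 kcal/mol, eight of ten from -6.8 kcal/mol to -5.2 kcal/mol: this step lies inside that span. The barrier at B3LYP-D3(BJ)/def2-SVP with the class's median added came within 1.1 kcal/mol of the barrier at B3LYP-D3(BJ)/def2-TZVP in eight of ten or more of these steps: allow for as much on a next step of the class. On this step itself 41.6 kcal/mol with the median added gives 35.9 kcal/mol, 0.3 kcal/mol from the 35.6 kcal/mol at B3LYP-D3(BJ)/def2-TZVP: within that allowance.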